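The bonds to be made and broken are read from the labelled reaction `CC(=O)OC[C:4](=[O:10])[CH:1]=[C:9]=[O:3].FC(F)(F)[CH:2]=[O:5]>>CC(=O)OC[C:4]1=[CH:1][C:9](=[O:3])[O:5][C@@H:2](C(F)(F)F)[O:10]1`. As drawn, from left to right, this step is a [4+2] cycloaddition of an alpha-oxoketene with a carbonyl compound to a 1,3-dioxin-4-one. The molecule on the left is built on a chain of four carbons. Its end carbon C9 is double-bonded to both O3 and C1, C1 carries one hydrogen and is joined to C4, and C4 is a ketone carbon, double-bonded to O10. The fourth carbon of the chain is a methylene group on C4, and its oxygen carries an acetyl group. The second molecule is trifluoroacetaldehyde: its aldehyde carbon C2 bears one hydrogen and a trifluoromethyl group and is double-bonded to O5. The product is a single molecule with a six-membered ring of the atoms C4, C1, C9, O5, C2 and O10. Two new bonds close this ring: O10-C2 joins the ketone oxygen to the aldehyde carbon, and C9-O5 joins the ketene carbon to the aldehyde oxygen. Every pair of atoms bonded on the left remains bonded on the right, and what is lost is double-bond character. O10-C4 drops to a single bond, as do C2-O5 and C1-C9, while C4-C1 rises to a double bond inside the ring. C9 is now a carbonyl carbon, with O3 outside the ring. C2 lies between the two ring oxygens and, with its hydrogen and trifluoromethyl group, is a stereocentre, drawn with one defined configuration.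
Each reaction energy is taken between the separate, relaxed molecules of the two sides; the energies are electronic, in the gas phase; one set of geometries, optimised at B3LYP-D3(BJ)/def2-SVP, serves both levels. From M06-2X/def2-TZVP to ωB97M-V/def2-TZVP this step's reaction energy goes from -35.2 kcal/mol to -33.2 kcal/mol, a shift of +2.0 kcal/mol. Within the class, over 473 counted steps, the median shift is +1.9 kcal/mol and eight of ten fall between +1.2 kcal/mol and +2.5 kcal/mol; among those counted, this step lies inside that span. Given a further step of the class, add 1.9 kcal/mol to the value at M06-2X/def2-TZVP, and the result estimates its reaction energy at ωB97M-V/def2-TZVP, allowing 0.7 kcal/mol, that span's farthest reach from its median; it is the shift's spread that the margin measures: how near either level comes to the true value is another matter. This step by the rule: -35.2 kcal/mol plus 1.9 kcal/mol comes to -33.3 kcal/mol; at ωB97M-V/def2-TZVP the calculation gives -33.2 kcal/mol; 0.1 kcal/mol apart, inside the margin.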